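`COc1ccc([C:3]2=[CH:9][CH2:4]N(C)[CH2:1]2)cc1>>COc1ccc(-[c:3]2[cH:9][cH:4]n(C)[cH:1]2)cc1.[H][H]`

`CN1[CH2:4][CH:9]=[CH:3][CH2:1]1>>Cn1[cH:4][cH:9][cH:3][cH:1]1.[H][H]`

Read from left to right, both reactions drawn here are of one class: each is a loss of dihydrogen from a five-membered ring (a 1,4-elimination across the ring).

The single change between the two structures stands on the ring carbon C3: the 4-methoxyphenyl member bears a 4-methoxyphenyl group there, and the hydrogen member bears a hydrogen atom. Apart from this, the two reactants are alike. Each is a five-membered ring of one nitrogen and four carbons, with a methyl group on the nitrogen and a double bond between C9 and C3. The nitrogen is bonded to C4 and C1, the two methylene carbons of the ring. In both members, the C4-H4 and C1-H1 bonds break and the H4-H1 bond forms. Within the ring, C9-C3 drops to a single bond, while C4-C9 and C3-C1 each rise to a double bond. The varied group therefore sits on an atom that keeps all its neighbours, directly next to C1 and two bonds away from C4 by way of C9. Each member gives dihydrogen and a pyrrole ring with the methyl group on its nitrogen. In the product of the 4-methoxyphenyl member, that ring bears the 4-methoxyphenyl group on C3; in the product of the hydrogen member, it bears a hydrogen atom there.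

The barriers are given in electronic energy, in the gas phase; both members' barriers are counted from the reactant at its lowest located minimum; each structure is the one optimised at B3LYP-D3(BJ)/def2-SVP, whatever the level of its energy; no lower barrier is named where the two lie within 1.0 kcal/mol.

The 4-methoxyphenyl member comes to a barrier of 49.3 kcal/mol at M06-2X/def2-TZVP, the hydrogen member to one of 48.1 kcal/mol; between the two lies a gap of 1.2 kcal/mol, the hydrogen member being the lower.

At ωB97M-V/def2-TZVP, the 4-methoxyphenyl member has a barrier of 48.3 kcal/mol and the hydrogen member one of 47.4 kcal/mol; the gap, 0.9 kcal/mol, is too close to call.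

Between M06-2X/def2-TZVP and ωB97M-V/def2-TZVP the two barriers move by -1.0 kcal/mol (the 4-methoxyphenyl member) and -0.7 kcal/mol (the hydrogen member); taken as the hydrogen member's barrier less the 4-methoxyphenyl member's, the gap is -1.2 kcal/mol at M06-2X/def2-TZVP and -0.9 kcal/mol at ωB97M-V/def2-TZVP, a move of 0.3 kcal/mol.

Across 213 counted pairs of 178 reactions in this class, a barrier's move has a median size of 1.1 kcal/mol, a gap's move one of 0.1 kcal/mol, and eight of ten gaps move by no more than 0.2 kcal/mol; the order that is called at M06-2X/def2-TZVP, in 75 pairs, stands at ωB97M-V/def2-TZVP in 65, is turned round in none and is too close to call in 10; this pair is one of those counted.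

Turning to a further pair of the class, the gap at M06-2X/def2-TZVP stands for the gap at ωB97M-V/def2-TZVP, give or take 0.2 kcal/mol in eight cases of ten; the barriers themselves move at least twice as far: 1.1 kcal/mol in the median against 0.1 kcal/mol; how true either level is lies outside these numbers.

With 0.3 kcal/mol, the move of this pair's gap lies beyond the allowance of 0.2 kcal/mol; and the order that is called at M06-2X/def2-TZVP cannot be called at ωB97M-V/def2-TZVP.

How often such an estimate holds was counted on some computed cases of the class; for further cases it may hold less often.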